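`CC(C)/[CH:6]=[S+:4]/[O-:3].C/[CH:1]=[CH:9]/OC(F)(F)F>>CC(C)[C@@H:6]1[S:4][O:3][C@@H:9](OC(F)(F)F)[C@@H:1]1C`

`CC(C)/[CH:6]=[S+:4]/[O-:3].C/[CH:1]=[CH:9]/C>>CC(C)[C@@H:6]1[S:4][O:3][C@@H:9](C)[C@@H:1]1C`

The two reactions drawn here belong to one class: read from left to right, each is a 1,3-dipolar cycloaddition of a sulfine (a thiocarbonyl oxide) to an alkene.

One thing differs between the two structures: C9 of the alkene carries a trifluoromethoxy group in the trifluoromethoxy member and a methyl group in the methyl member. That group sits directly on a reacting atom. In the trifluoromethoxy member, an unlabelled oxygen joins the group to C9, and the three fluorines stand further off, on the carbon beyond that oxygen. Everything else is shared. The alkene has C1 double-bonded to C9, with a methyl group and a hydrogen on C1 and a hydrogen on C9. The partner is a sulfine: C6 carries an isopropyl group and a hydrogen and is double-bonded to S4, and S4 carries O3. As drawn, S4 has the positive formal charge and O3 the negative one. In both members, two bonds form, C6-C1 and O3-C9. C6-S4 drops to a single bond, and so does C1-C9. No bonded pair of atoms comes apart, so no bond breaks outright. Each product is a neutral, saturated five-membered ring of C6, S4, O3, C9 and C1, and every substituent stays on its carbon.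

A gap is called only where it is larger than 1.0 kcal/mol; for either member a barrier is the height above the separated molecules; the barriers are given in electronic energy, in the gas phase; each structure is the one optimised at B3LYP-D3(BJ)/def2-SVP, whatever the level of its energy.

The trifluoromethoxy member's barrier stands at 7.5 kcal/mol and the methyl member's at 8.7 kcal/mol at B3LYP-D3(BJ)/def2-SVP, a gap of 1.2 kcal/mol with the trifluoromethoxy member as the lower.

The trifluoromethoxy member comes to a barrier of 17.2 kcal/mol at B3LYP-D3(BJ)/def2-TZVP, the methyl member to one of 17.0 kcal/mol; at 0.2 kcal/mol apart the two are too close to call.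

Going from B3LYP-D3(BJ)/def2-SVP to B3LYP-D3(BJ)/def2-TZVP, the barrier of the trifluoromethoxy member moves by +9.7 kcal/mol, that of the methyl member by +8.3 kcal/mol; the methyl member's barrier less the trifluoromethoxy member's makes a gap of +1.2 kcal/mol before the change and of -0.2 kcal/mol after, a move of 1.4 kcal/mol.

Taking the counted pairs of the class together, 435 pairs of 354 reactions, a gap moves by 0.9 kcal/mol in the median where a barrier moves by 9.1 kcal/mol (sizes alone), and by 1.5 kcal/mol or less in eight pairs of ten; counted over the 296 pairs whose gap is called at B3LYP-D3(BJ)/def2-SVP: the same order at B3LYP-D3(BJ)/def2-TZVP in 242, the other order in none, too close to call in 54; this pair is among those counted.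

When a further pair of the class is taken up, what the gap is at B3LYP-D3(BJ)/def2-SVP serves as the estimate at B3LYP-D3(BJ)/def2-TZVP, and eight of ten stay within 1.5 kcal/mol of that; a barrier by itself moves by 9.1 kcal/mol in the median, at least twice as far as a gap (0.9 kcal/mol); these numbers leave aside how near either level comes to the truth.

Worked on this pair: a move of 1.4 kcal/mol, within the allowance of 1.5 kcal/mol; and the order that is called at B3LYP-D3(BJ)/def2-SVP cannot be called at B3LYP-D3(BJ)/def2-TZVP.

How often such an estimate holds was counted on some computed cases of the class; for further cases it may hold less often.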